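One bond has to be made and one broken in `[H]/[N:5]=[C:8](\N(C)N)[CH:3](O)[C:9]#N>>CN(N)/[C:8]([NH:5][C:9]#N)=[CH:3]\O`: N5-C9 forms and C3-C9 breaks. By its class are meant the steps of two public data sets, computed anew, that share its pattern of bonds formed, broken and changed in order between the same elements.

What is the reactant? It is one neutral molecule with a chain of three carbons, joined in the order C9, C3, C8. C3 is a saturated carbon that bears one hydrogen, a hydroxyl group and the cyano group, whose carbon is C9. C8 is bonded to C3 and carries a double bond to N5 and a single bond to a further nitrogen. That further nitrogen bears a methyl group and an amino group. N5 bears one hydrogen.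

Which group changes its place? The cyano group passes from C3 to N5 as a unit, with its carbon-nitrogen triple bond drawn on both sides of the reaction. C9 is the atom that changes partner: carbon C3 in the reactant, nitrogen N5 in the product. C3 and N5 are both joined to C8 on both sides of the reaction.

What do the reacting atoms make at the saddle point? C3, C8, N5 and C9 form a ring of four atoms there.

Which parts have no bond that changes? The hydroxyl group on C3, the hydrogen on N5, and the nitrogen on C8 with its methyl and amino groups all stay on the atoms that bear them.

What is new in the product `CN(N)/[C:8](=[CH:3]\O)[NH:5][C:9]#N`? N5 now bears the cyano group beside its hydrogen, and C8-N5 drops to a single bond. C3-C8 rises to a double bond, and C3 now has three neighbours.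

Electronic energies in the gas phase, barriers from the minimum at the reactant end of the path; both levels on geometries from B3LYP-D3(BJ)/def2-SVP. Between B3LYP/def2-SVP and B3LYP-D3(BJ)/def2-SVP this step's barrier moves by +0.7 kcal/mol: from 53.7 kcal/mol to 54.4 kcal/mol. For that change the class's median is -0.1 kcal/mol over 282 steps computed alike; eight of ten lie between -0.8 kcal/mol and +0.5 kcal/mol; this step lies over the upper end of that span. A small median move, -0.1 kcal/mol: what counts on a next step of this class computed alike is the allowance, 0.7 kcal/mol around the barrier at B3LYP/def2-SVP with the median added: it held in eight of ten or more of these steps. This step's own sum, 53.6 kcal/mol, misses its barrier at B3LYP-D3(BJ)/def2-SVP by 0.8 kcal/mol: more than the allowance; with nothing added the two barriers lie 0.7 kcal/mol apart; this step is one of the 282 steps counted.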